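The question: how does the step `CC(C)/[CH:9]=[S+:7]/[O-:1].C/[CH:8]=[CH:4]\c1ccco1>>CC(C)[C@@H:9]1[S:7][O:1][C@H:4](c2ccco2)[C@@H:8]1C` make its ring, and what barrier does it carry?

The ring of atoms in which the bonds change has five members at the saddle point: C9, S7, O1, C4 and C8, in that order around the ring. Three of them come from the sulfur partner `CC(C)/[CH:9]=[S+:7]/[O-:1]`. There C9 carries an isopropyl group and one hydrogen and stands in a double bond to S7, and S7 carries O1 by a single bond, with a formal plus on S7 and a formal minus on O1. The chain C9, S7, O1 thus has a carbon end and an oxygen end. The other two atoms come from the alkene `C/[CH:8]=[CH:4]\c1ccco1`. Here C8 carries a methyl group, C4 carries a furan ring through the ring carbon next to its oxygen, and C8 and C4 are joined by a double bond. Each end of the three-atom chain has to meet one alkene carbon. The drawn product `CC(C)[C@@H:9]1[S:7][O:1][C@H:4](c2ccco2)[C@@H:8]1C` says which meets which: C9 is bonded to C8, and O1 is bonded to C4. The oxygen therefore ends up on the carbon that bears the furan ring, and the carbon with the isopropyl group ends up joined to the carbon with the methyl group.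

Two bonds form in the same step, C9-C8 and O1-C4. C9-S7 drops to a single bond, and C8-C4 drops to a single bond. S7-O1 is drawn as a single bond on both sides of the arrow, and the product bears neither formal charge. The product is a saturated ring that runs from C9 through S7, O1, C4 and C8 back to C9, and C9, C4 and C8 are stereocentres in it, each with one hydrogen. The transition state of this step is endo. What remains is the barrier of this one saddle point.

Each number in a solvent rests on single points at the gas-phase geometries, in electronic energy at B3LYP-D3(BJ)/def2-SVP, and is set against the gas phase; the barrier is counted from the complex of the two partners; up to 0.5 kcal/mol counts as about the same. The calculation gives the step a barrier of 19.2 kcal/mol in the gas phase. The furan ring remains intact on C4. For acetonitrile, the conductor-like model lowers the barrier by 1.2 kcal/mol; SMD lowers it by 1.2 kcal/mol. The isopropyl group remains on C9 and the methyl group on C8. For toluene, the conductor-like model lowers the barrier by 0.7 kcal/mol; SMD lowers it by 0.3 kcal/mol: the second counts as about the same as in the gas phase. Between the two solvents in the conductor-like model the barrier differs by 0.5 kcal/mol, which counts as about the same. The charges are IAO charges. The labelled atoms are C9, S7 and O1 of the sulfur partner and C8 and C4 of the alkene, and at them the bonds C9-C8 and O1-C4 form and the bonds C9-S7 and C8-C4 drop to single bonds. The labelled atoms bear 0.45 e less charge, whatever its sign, at the transition state than at the reactant end of the path. Take 100 steps computed alike whose labelled atoms bear over 0.10 e less charge, signs aside, at the transition state: acetonitrile in the conductor-like model lowers the barrier in 31 of them, leaves it about the same in 35 and raises it in 34; this step is among the 31 with the lower barrier; in SMD acetonitrile lowers this step's barrier. This step's gas-phase barrier is better taken from ωB97M-V/def2-TZVP, which on the same geometries gives 28.1 kcal/mol.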